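`O=[c:3]1[o:6][c:2](-c2ccc(Cc3ccccc3)cc2)[n:5][s:7]1`

What has to be made and broken among the bonds C2-O6, S7-C3, C2-N5 and C3-O6 in this reaction, `O=[c:3]1[o:6][c:2](-c2ccc(Cc3ccccc3)cc2)[n:5][s:7]1>>O=[C:3]=[O:6].c1ccc(Cc2ccc([C:2]#[N+:5][S-:7])cc2)cc1`? As drawn, from left to right, this step is a loss of carbon dioxide from a 1,3,4-oxathiazol-2-one to a nitrile sulfide. Look at the left-hand side with me. You have one molecule there, `O=[c:3]1[o:6][c:2](-c2ccc(Cc3ccccc3)cc2)[n:5][s:7]1`, and every atom in it is drawn neutral. Its core is a five-membered ring. Walk round that ring from C3, the carbonyl carbon: it bears an exocyclic oxygen by a double bond and has single bonds to O6 and S7. O6 links C3 to C2. C2 is double-bonded to N5 and bears the aryl group. N5 is joined to S7, and S7 is bonded to C3.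

What sits at C2? A phenyl ring. At the position para to C2, that ring carries a benzyl group: a methylene carbon joined to a second phenyl ring. The carbonyl oxygen is the one substituent at C3, and N5, O6 and S7 carry none at all.

Which bonds break? C2-O6 and S7-C3, both of them ring bonds. Breaking these two opens the ring in two places and leaves two fragments: C3 with O6 and the carbonyl oxygen on one side, and C2, N5 and S7 with the aryl group on the other. And what is new on the right? C3-O6 rises to a double bond, and C3 now bears two doubly bonded oxygens in `O=C=O`. In `[S-:7][N+:5]#[C:2]c1ccc(Cc2ccccc2)cc1`, C2-N5 is drawn as a triple bond, N5 bears a formal positive charge, and S7, now bonded to N5 alone, bears a formal negative charge.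

Counted from the reactant at its lowest located minimum: electronic energies, gas phase, geometries from B3LYP-D3(BJ)/def2-SVP throughout. This step's barrier is 33.5 kcal/mol at B3LYP-D3(BJ)/def2-SVP and 32.8 kcal/mol at B3LYP-D3(BJ)/def2-TZVP: it moves by -0.7 kcal/mol. That move has a median of -0.6 kcal/mol in its class (170 steps computed alike) and runs from -1.0 kcal/mol to -0.3 kcal/mol in eight of ten: this step lies inside that span. For a next step of this class computed alike: add the class's median to the barrier at B3LYP-D3(BJ)/def2-SVP and allow for 0.4 kcal/mol: in eight of ten or more of these steps the sum lay that near the barrier at B3LYP-D3(BJ)/def2-TZVP. For this step too the sum came within the allowance: 32.9 kcal/mol, 0.1 kcal/mol from its barrier at B3LYP-D3(BJ)/def2-TZVP; with nothing added the two barriers lie 0.7 kcal/mol apart; this step is one of the 170 steps counted. With the geometries unchanged, a better level, ωB97M-V/def2-TZVP, gives this step a barrier of 41.0 kcal/mol.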